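What sits on the reacting atoms can be read off the reaction as drawn: `CC(=O)[N-:2]/[N+:5](C)=[N:1]/C.COC(=O)O[CH:9]=[CH2:4]>>COC(=O)O[C@@H:9]1[N:2](C(C)=O)[N:5](C)[N:1](C)[CH2:4]1`.

The molecule on the left, `CC(=O)[N-:2]/[N+:5](C)=[N:1]/C`, is a chain of three nitrogen atoms. N2 at one end bears an acetyl group and a formal negative charge, and the carbonyl carbon of that group stands next to it. N5 in the middle bears a methyl group and a formal positive charge. N1 at the other end bears a methyl group and is drawn with a double bond to N5.

The molecule on the right, `COC(=O)O[CH:9]=[CH2:4]`, holds a carbon-carbon double bond between C9 and C4. C9 bears one hydrogen and the oxygen of a methyl carbonate group. C4 is a methylene end with two hydrogens.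

As drawn, from left to right, this step is a 1,3-dipolar cycloaddition of an azimine to an alkene.

Which atoms meet? The two ends of the nitrogen chain meet the two alkene carbons. Two bonds form: N1-C4 joins the methyl-bearing end of the chain to the methylene end of the alkene, and N2-C9 joins the acetyl-bearing end to the carbon that carries the carbonate oxygen.

What becomes of the two double bonds? N1-N5 drops to a single bond, and C4-C9 drops to a single bond. No atom leaves either molecule.

What does the product look like? The product, `COC(=O)O[C@@H:9]1[N:2](C(C)=O)[N:5](C)[N:1](C)[CH2:4]1`, holds a five-membered ring of three nitrogen atoms and two carbon atoms. Going round it, the atoms run C9, N2, N5, N1, C4 and back to C9. N2 keeps its acetyl group, and N5 and N1 keep their methyl groups. C9 keeps its hydrogen and the carbonate oxygen, and it is drawn as a stereocentre. C4 is a methylene group between N1 and C9. The formal charges on N2 and N5 are absent from the drawn product.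

Which path is this? It runs through a transition state of exo shape, and from that saddle point it was followed down to both ends. How far have N1-C4 and N2-C9 come at the saddle point, and where does this step stand among its like?

Energies are electronic, at B3LYP-D3(BJ)/def2-SVP in the gas phase, counted from the complex of the two partners; how far a bond has come means the share made of its change in Wiberg bond order between the path's two ends. 19.3 kcal/mol up to the saddle point, -26.9 kcal/mol from end to end of the path. The saddle point in numbers: N1-C4 2.04 Å (bond order 0.44) and N2-C9 2.16 Å (bond order 0.33). On the mean the two forming bonds have come 38% of their way at the saddle point; the 45 steps of its class computed alike show a median of 39%, eight of ten between 35% and 41%: this step lies inside that span. Of these steps the half with a reaction energy of -26.9 kcal/mol or under has its saddle points at a median of 38%, the other half at 40%: in this class the bonds have come less far at the saddle points of the more downhill steps; this step is of the more downhill half. Its class beside two others computed alike, in the order of their median reaction energies; each gives that median and the median of how far the bonds have come at the saddle points: a Diels-Alder reaction with an alkyne as the dienophile, 78 steps: -54.9 kcal/mol, 29%; this step's class, 45 steps: -26.9 kcal/mol, 39%; a [2+2] cycloreversion of a cyclobutanone to a ketene and an alkene, 32 steps: +22.7 kcal/mol, 52%. Within 4 points of the median of this step's class: there lie eight of ten or more of its steps, and so much a next step of the class has to allow for; less far the more downhill that next step is.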